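The forecaster could see the structures, the bonds that change, the level and the medium. It could see no number of the calculation. So I begin where it began, with the drawing.

Here is the step: `CC/[N:2]=[C:9](\C)[O:6][C:8](=O)c1ccncc1>>CC[N:2]([C:9](C)=[O:6])[C:8](=O)c1ccncc1`. As drawn, from left to right, this step is a Mumm rearrangement.

I read the left side. N2 carries the ethyl group and stands double-bonded to C9. C9 also carries a methyl group and O6. O6 is bonded to C8, a carbonyl carbon. C8 carries the pyridine ring. Now the right side. N2 carries the ethyl group, C9 and C8. C9 is double-bonded to O6. C8 keeps its carbonyl oxygen and its pyridine ring. So N2-C8 forms and O6-C8 breaks. C9-O6 rises to a double bond, and C9-N2 drops to a single bond. The acyl group has moved from O6 to N2. That much is drawn, and I commit to it.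

Now the reasoning from those structures. The forecaster reasoned that the short chain through C9 and O6 would hold N2 close to C8. It expected the lone pair on N2 to attack C8. It expected C8 to pyramidalize as O6-C8 lengthened and broke. The forecaster pictured one passage through a cyclic arrangement of N2, C9, O6 and C8. The forecaster argued that this ring would set the barrier, along with the twist needed to bring the lone pair to C8. The pyridine ring should make C8 a good acceptor and should lower the barrier somewhat. Both bonds should be long at the saddle point and of comparable length. O6-C8 was expected to be somewhat the shorter of the two. The forecaster concluded that the transition state would be essentially central.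

I take the energies, then the lengths, then the bond orders. One convention comes before any energy: unless something else is named, an energy here is an electronic energy at ωB97M-V/def2-TZVP on geometries from B3LYP-D3(BJ)/def2-SVP in the gas phase and a barrier is counted from the minimum at the reactant end of the path. For the step as a whole, the calculation sets a reaction energy that comes to -15.0 kcal/mol between the minima at the two ends of the path, in electronic energy at ωB97M-V/def2-TZVP//B3LYP-D3(BJ)/def2-SVP in the gas phase.

How high is the climb? The barrier in electronic energy above the minimum at the reactant end of the path in the gas phase, always with the saddle point and the minima on both sides as optimised at B3LYP-D3(BJ)/def2-SVP, comes to 17.2 kcal/mol at B3LYP-D3(BJ)/def2-SVP, 20.7 kcal/mol at M06-2X/6-31G(d), 15.6 kcal/mol at PBE0-D3(BJ)/def2-TZVP, 17.6 kcal/mol at ωB97X-D/def2-SVP and 18.0 kcal/mol at ωB97M-V/def2-TZVP. The blind forecast of 28.0 kcal/mol for the barrier in electronic energy above the minimum at the reactant end of the path at ωB97M-V/def2-TZVP//B3LYP-D3(BJ)/def2-SVP in the gas phase turned out 10.0 kcal/mol too high.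

Now the geometry. The bond that breaks is O6-C8. The molecule begins with O6-C8 at 1.39 Å at the reactant end of the path. Then comes O6-C8 at 1.71 Å at the transition state. The forecast of 1.85 Å for O6-C8 turned out 0.14 Å too long, which counts as a hit.

The new bond is N2-C8. The optimised saddle point has N2-C8 at 1.84 Å. The forecast of 1.95 Å for N2-C8 turned out 0.11 Å too long, which counts as a hit. The path closes with N2-C8 at 1.41 Å at the product end of the path.

How far have the bonds come? I need bond orders and charges for that, and the bond orders are of Wiberg's kind, in the IAO basis and the charges are IAO charges, at B3LYP-D3(BJ)/def2-SVP. I look at the two ring ends of the shift in charge. N2 carries a charge of -0.33 e on N2 at the reactant end of the path, and then a charge of -0.25 e on N2 at the transition state. O6 carries a charge of -0.35 e on O6 at the reactant end of the path, and then a charge of -0.43 e on O6 at the transition state.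

Bond orders next. The saddle point holds an N2-C8 bond order of 0.47 and an O6-C8 bond order of 0.52. Beside them stand a C9-O6 bond order of 1.26 and a C9-N2 bond order of 1.56.

I turn these into progress. N2-C8 stands at 43% of its change in bond order. O6-C8 stands at 45% of its change in bond order. The two forming and breaking bonds have made 44% of their change in bond order on average. O6-C8 and N2-C8 are about equally far along at the transition state. The calculation assigns a synchronicity of 0.97 at the transition state. The blind forecast that the transition state would be central holds: this is a central transition state.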